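`c1coc([N+:8]([CH-:1][CH:6]=[CH2:5])=[CH2:9])c1`

The bonds that have to change, made anew or altered in order, are C9-C5, N8-C9, C6-C5 and C1-C6 in `c1coc([N+:8]([CH-:1][CH:6]=[CH2:5])=[CH2:9])c1>>c1coc([N:8]2[CH:1]=[CH:6][CH2:5][CH2:9]2)c1`. As drawn, from left to right, this step is a 1,5-electrocyclisation of a C-vinyl azomethine ylide. The reactant is an open chain of five atoms, C9, N8, C1, C6 and C5, with a furyl group on N8. It is neutral overall as drawn: N8 carries a formal positive charge and C1 a formal negative charge. N8 is bonded to three carbons: the furan ring carbon next to the ring oxygen, C1 through a single bond and C9 through a double bond. C9 is a methylene end with two hydrogens. C5, at the other end of the chain, is a methylene end as well, and it is doubly bonded to C6. C1 and C6 bear one hydrogen each, so hydrogen is the only substituent on the four chain carbons. The furan ring consists of four carbons and one oxygen, and none of its bonds changes as drawn. Between the two methylene ends, C9-C5 forms and closes the chain into a ring. N8-C9 drops to a single bond. C6-C5 drops to a single bond. C1-C6 rises to a double bond. No bond breaks as drawn. The product holds a new five-membered ring of N8, C1, C6, C5 and C9, with its one double bond between C1 and C6. N8 is formally neutral and bears the furyl group, and C5 and C9 are now ring methylene groups. Barriers from the reactant at its lowest located minimum, in electronic energy, in the gas phase, on geometries optimised at B3LYP-D3(BJ)/def2-SVP. This step's barrier is 7.3 kcal/mol at B3LYP-D3(BJ)/def2-SVP and 5.6 kcal/mol at ωB97M-V/def2-TZVP: it moves by -1.7 kcal/mol. That move has a median of -1.6 kcal/mol in its class (93 steps computed alike) and runs from -1.9 kcal/mol to -0.6 kcal/mol in eight of ten: this step lies inside that span. Add the class's median to a barrier at B3LYP-D3(BJ)/def2-SVP: in eight of ten or more of these steps the sum lay within 1.0 kcal/mol of the barrier at ωB97M-V/def2-TZVP; on a next step of the class allow for as much. For this step the sum is 5.7 kcal/mol and the barrier at ωB97M-V/def2-TZVP 5.6 kcal/mol: 0.1 kcal/mol apart, within the allowance; with nothing added the two barriers lie 1.7 kcal/mol apart; this step is one of the 93 steps counted.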